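`C[C-:6]=[N+:3]=[CH:1]C.[H][H]`

Two bonds have to be made in this addition, C6-Ha and C1-Hb, and one has to be broken, Ha-Hb. The heavy-atom partner is `C[C-]=[N+]=CC`, written with its labels as `C[C-:6]=[N+:3]=[CH:1]C`. As drawn, C6 bears a formal negative charge and a methyl group, N3 bears a formal positive charge, and C1 bears one hydrogen and a methyl group. N3 lies between the two carbon atoms and is bonded to both. The other partner is dihydrogen, `[H][H]`. In the product `C/[CH:6]=[N:3]/[CH2:1]C` each of the two carbon termini has taken up one hydrogen atom, the formal charges are gone, and N3 is still bonded to both carbons.

The drawn structures fix which atoms end up joined. They leave several matters open. Do the two new bonds to carbon develop side by side, or does one terminus receive its hydrogen while the other waits? How does the cleavage of the dihydrogen bond relate to them? Where on the path does the transition state lie, and how high is it?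

Two conventions are needed for what comes next. For the energies, the level is B3LYP-D3(BJ)/def2-SVP in the gas phase and the energies are given in electronic energy, unless something else is named; a barrier is counted from the complex of the two partners. For the electronic descriptors, the bond orders are of Wiberg's kind, in the IAO basis and the charges are IAO charges.

The natural place to begin is the reactant end of the path, where the quantities to inspect are the distance from each hydrogen to its carbon and the length of the bond within dihydrogen. In the calculation, at 8% of the stretch of the path in which the bonds change the electronic energy at B3LYP-D3(BJ)/def2-SVP in the gas phase is 7.5 kcal/mol above the complex of the two partners, with C6-Ha at 2.14 Å (bond order 0.07), C1-Hb at 2.33 Å (0.05), Ha-Hb at 0.78 Å (0.91).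

The next thing to locate is the top of the profile. According to the computed path, the transition state comes at 52% of the stretch of the path in which the bonds change. The height of that point is a barrier in electronic energy above the complex of the two partners at B3LYP-D3(BJ)/def2-SVP in the gas phase that comes to 13.8 kcal/mol. A single-point evaluation on the same geometries yields a barrier in electronic energy above the complex of the two partners at ωB97M-V/def2-TZVP//B3LYP-D3(BJ)/def2-SVP in the gas phase that comes to 15.8 kcal/mol.

Beyond the summit the same three contacts deserve a second look, now with attention to how the bond order is shared between the two hydrogens and their carbon atoms. On the product side of the transition state, at 75% of the stretch of the path in which the bonds change the electronic energy at B3LYP-D3(BJ)/def2-SVP in the gas phase is 4.2 kcal/mol above the complex of the two partners, with C6-Ha at 1.48 Å (bond order 0.59), C1-Hb at 1.53 Å (0.59), Ha-Hb at 1.14 Å (0.31).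

What remains is the question of sequence, which applies to each pair among the three bonds that form or break. For the two bonds to carbon, along the path C6-Ha and C1-Hb change together. For the bond that breaks, set against one of the bonds that form, along the path Ha-Hb and C6-Ha change together.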